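At the saddle point of `[CH:1]#[N+:3][O-:4].CC[C:2](C(F)(F)F)=[O:6]>>CC[C@:2]1(C(F)(F)F)[O:4][N:3]=[CH:1][O:6]1` the reacting atoms form a ring of five atoms: C1, N3, O4, C2 and O6. A sceptic starts by asking what the structures alone can settle. In `[CH:1]#[N+:3][O-:4]`, C1 carries a hydrogen and a triple bond to N3, and N3 carries O4. In `CC[C:2](=[O:6])C(F)(F)F`, C2 bears an ethyl group, the trifluoromethyl group and a double bond to O6. Two bonds form: C1-O6 forms, and O4-C2 forms. O6-C2 drops to a single bond, and the product `CC[C@@:2]1(C(F)(F)F)[O:6][CH:1]=[N:3][O:4]1` has C1-N3 drawn as a double bond. The step drawn here, read from left to right, is a 1,3-dipolar cycloaddition of a nitrile oxide to a carbonyl group.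

The drawing leaves two questions open. How high is the barrier, and how far does that number differ from level to level? The saddle point and the minima on both sides were optimised at B3LYP-D3(BJ)/def2-SVP, and every other level here is a single point on those geometries. The level is B3LYP-D3(BJ)/def2-SVP in the gas phase, the energies are given in electronic energy and a barrier is counted from the separated molecules, unless something else is named. The geometry's own level yields a 10.0 kcal/mol barrier at B3LYP-D3(BJ)/def2-SVP in the gas phase, in electronic energy, above the separated molecules, and the step as a whole carries a -34.9 kcal/mol reaction energy at B3LYP-D3(BJ)/def2-SVP in the gas phase, in electronic energy, between the separate, relaxed molecules of the two sides.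

What does a second functional make of these geometries, starting from the same small basis set? The calculation arrives at a 13.0 kcal/mol barrier at ωB97X-D/def2-SVP//B3LYP-D3(BJ)/def2-SVP in the gas phase, in electronic energy, above the separated molecules, beside a -39.6 kcal/mol reaction energy at ωB97X-D/def2-SVP//B3LYP-D3(BJ)/def2-SVP in the gas phase, in electronic energy, between the separate, relaxed molecules of the two sides. In electronic energy in the gas phase, the change from B3LYP-D3(BJ)/def2-SVP to ωB97X-D/def2-SVP//B3LYP-D3(BJ)/def2-SVP raises the barrier, counted from the separated molecules, by 3.0 kcal/mol.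

Does the basis set matter for this saddle point? Keeping that functional, the next entry is a 14.9 kcal/mol barrier at ωB97X-D/6-311+G(d,p)//B3LYP-D3(BJ)/def2-SVP in the gas phase, in electronic energy, above the separated molecules, with a -35.9 kcal/mol reaction energy at ωB97X-D/6-311+G(d,p)//B3LYP-D3(BJ)/def2-SVP in the gas phase, in electronic energy, between the separate, relaxed molecules of the two sides. In electronic energy in the gas phase, the change from B3LYP-D3(BJ)/def2-SVP to ωB97X-D/6-311+G(d,p)//B3LYP-D3(BJ)/def2-SVP raises the barrier, counted from the separated molecules, by 4.9 kcal/mol.

One basis set of that functional remains to be checked. It brings a 16.5 kcal/mol barrier at ωB97X-D/def2-TZVP//B3LYP-D3(BJ)/def2-SVP in the gas phase, in electronic energy, above the separated molecules, alongside a -35.5 kcal/mol reaction energy at ωB97X-D/def2-TZVP//B3LYP-D3(BJ)/def2-SVP in the gas phase, in electronic energy, between the separate, relaxed molecules of the two sides. In electronic energy in the gas phase, the change from B3LYP-D3(BJ)/def2-SVP to ωB97X-D/def2-TZVP//B3LYP-D3(BJ)/def2-SVP raises the barrier, counted from the separated molecules, by 6.5 kcal/mol.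

What of a third functional? Here the calculation has a 13.2 kcal/mol barrier at M06-2X/6-311+G(d,p)//B3LYP-D3(BJ)/def2-SVP in the gas phase, in electronic energy, above the separated molecules and a -41.4 kcal/mol reaction energy at M06-2X/6-311+G(d,p)//B3LYP-D3(BJ)/def2-SVP in the gas phase, in electronic energy, between the separate, relaxed molecules of the two sides. In electronic energy in the gas phase, the change from B3LYP-D3(BJ)/def2-SVP to M06-2X/6-311+G(d,p)//B3LYP-D3(BJ)/def2-SVP raises the barrier, counted from the separated molecules, by 3.2 kcal/mol.

A fourth functional still has to be heard. It comes with a 12.2 kcal/mol barrier at ωB97M-V/def2-TZVP//B3LYP-D3(BJ)/def2-SVP in the gas phase, in electronic energy, above the separated molecules and a -41.5 kcal/mol reaction energy at ωB97M-V/def2-TZVP//B3LYP-D3(BJ)/def2-SVP in the gas phase, in electronic energy, between the separate, relaxed molecules of the two sides. In electronic energy in the gas phase, the change from B3LYP-D3(BJ)/def2-SVP to ωB97M-V/def2-TZVP//B3LYP-D3(BJ)/def2-SVP raises the barrier, counted from the separated molecules, by 2.2 kcal/mol.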